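Six reacting atoms form the ring at the saddle point of `C1CC1/[CH:9]=[CH:2]/[CH:3]=[CH2:5].O=C[C:6](Cl)=[CH2:7]>>O=C[C@@:6]1(Cl)[C@H:9](C2CC2)[CH:2]=[CH:3][CH2:5][CH2:7]1`: C9, C2, C3 and C5 of `[CH2:5]=[CH:3]/[CH:2]=[CH:9]/C1CC1`, C6 and C7 of `[CH2:7]=[C:6](Cl)C=O`. As drawn, from left to right, this step is a Diels-Alder reaction. C5 and C7 are methylene ends, C9 carries the cyclopropyl group, and C6 carries the chlorine and the formyl group. Two bonds form, C5-C7 and C9-C6, and they close the six-membered ring of `O=C[C@:6]1(Cl)[CH2:7][CH2:5][CH:3]=[CH:2][C@H:9]1C1CC1`. In the same step C3-C2 rises to a double bond, while C5-C3, C2-C9 and C7-C6 each drop to a single bond. The saddle point is exo, with the formyl group as the reference group, and s-cis. It and the minima on both sides were optimised at B3LYP-D3(BJ)/def2-SVP, and every other level in this paragraph is a single point on those geometries. How high is the barrier of this step, how much energy separates its two sides, and how far do both numbers differ from level to level?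

The level is B3LYP-D3(BJ)/def2-SVP in the gas phase, the energies are given in electronic energy and a barrier is counted from the separated molecules, unless something else is named. The optimised structures give a barrier of 5.6 kcal/mol above the separated molecules, in electronic energy at B3LYP-D3(BJ)/def2-SVP in the gas phase. Between the two sides the step has a reaction energy that comes to -44.9 kcal/mol between the separate, relaxed molecules of the two sides, in electronic energy at B3LYP-D3(BJ)/def2-SVP in the gas phase.

Next in line is a single point with the same basis set as the geometry's own level. On the same structures the step now shows a barrier of 16.5 kcal/mol above the separated molecules, in electronic energy at B3LYP/def2-SVP//B3LYP-D3(BJ)/def2-SVP in the gas phase. It comes with a reaction energy that comes to -33.3 kcal/mol between the separate, relaxed molecules of the two sides, in electronic energy at B3LYP/def2-SVP//B3LYP-D3(BJ)/def2-SVP in the gas phase. Going from B3LYP-D3(BJ)/def2-SVP to B3LYP/def2-SVP//B3LYP-D3(BJ)/def2-SVP, in electronic energy in the gas phase, raises the barrier, counted from the separated molecules, by 10.9 kcal/mol.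

The next single point changes both the functional and the basis set. The calculation returns a barrier of 6.9 kcal/mol above the separated molecules, in electronic energy at PBE0-D3(BJ)/def2-TZVP//B3LYP-D3(BJ)/def2-SVP in the gas phase. For the two sides it returns a reaction energy that comes to -47.1 kcal/mol between the separate, relaxed molecules of the two sides, in electronic energy at PBE0-D3(BJ)/def2-TZVP//B3LYP-D3(BJ)/def2-SVP in the gas phase. Going from B3LYP-D3(BJ)/def2-SVP to PBE0-D3(BJ)/def2-TZVP//B3LYP-D3(BJ)/def2-SVP, in electronic energy in the gas phase, raises the barrier, counted from the separated molecules, by 1.3 kcal/mol.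

Two levels then share one functional and differ in the basis set. The first of this pair assigns the step a barrier of 9.6 kcal/mol above the separated molecules, in electronic energy at M06-2X/6-31G(d)//B3LYP-D3(BJ)/def2-SVP in the gas phase. Its counterpart for the two sides is a reaction energy that comes to -50.5 kcal/mol between the separate, relaxed molecules of the two sides, in electronic energy at M06-2X/6-31G(d)//B3LYP-D3(BJ)/def2-SVP in the gas phase. Going from B3LYP-D3(BJ)/def2-SVP to M06-2X/6-31G(d)//B3LYP-D3(BJ)/def2-SVP, in electronic energy in the gas phase, raises the barrier, counted from the separated molecules, by 4.0 kcal/mol. The second of the pair assigns the step a barrier of 12.6 kcal/mol above the separated molecules, in electronic energy at M06-2X/def2-TZVP//B3LYP-D3(BJ)/def2-SVP in the gas phase. Between reactants and product it has a reaction energy that comes to -43.9 kcal/mol between the separate, relaxed molecules of the two sides, in electronic energy at M06-2X/def2-TZVP//B3LYP-D3(BJ)/def2-SVP in the gas phase. Going from B3LYP-D3(BJ)/def2-SVP to M06-2X/def2-TZVP//B3LYP-D3(BJ)/def2-SVP, in electronic energy in the gas phase, raises the barrier, counted from the separated molecules, by 7.0 kcal/mol.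

The last single point has a functional and a basis set of its own. The same saddle point here stands at a barrier of 11.8 kcal/mol above the separated molecules, in electronic energy at ωB97X-D/6-311+G(d,p)//B3LYP-D3(BJ)/def2-SVP in the gas phase. The two sides of the step are separated by a reaction energy that comes to -47.0 kcal/mol between the separate, relaxed molecules of the two sides, in electronic energy at ωB97X-D/6-311+G(d,p)//B3LYP-D3(BJ)/def2-SVP in the gas phase. Going from B3LYP-D3(BJ)/def2-SVP to ωB97X-D/6-311+G(d,p)//B3LYP-D3(BJ)/def2-SVP, in electronic energy in the gas phase, raises the barrier, counted from the separated molecules, by 6.2 kcal/mol.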